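`C[C@H:7]1[CH:5]=[C:2](C=O)[CH2:4][C:6]1=[O:9]>>C/[CH:7]=[CH:5]/[C:2](C=O)=[CH2:4].[C-:6]#[O+:9]`

`CC(C)(C)[C:2]1=[CH:5][C@@H:7](C)[C:6](=[O:9])[CH2:4]1>>CC(C)(C)[C:2](/[CH:5]=[CH:7]/C)=[CH2:4].[C-:6]#[O+:9]`

Each of the two reactions drawn here, read from left to right, is a cheletropic loss of carbon monoxide from a cyclic ketone to a diene.

The formyl member and the tert-butyl member start from the same skeleton: a five-membered ring ketone with its carbonyl carbon C6 double-bonded to O9. Walking round the ring from C6, you reach C7, which carries a methyl group and one hydrogen, then C5, an alkene carbon with one hydrogen, then C2, its alkene partner, then the methylene carbon C4, which is bonded back to C6. In both members the same two ring bonds break, C7-C6 and C4-C6, and C6 leaves with O9 still attached. C7-C5 rises to a double bond, C2-C4 rises to a double bond, C6-O9 rises to a triple bond, and C5-C2 drops to a single bond. Each member gives carbon monoxide and an open-chain diene, with a methylene end at C4 and the methyl group still on C7. The one change sits on C2: the formyl member has a formyl group there, the tert-butyl member a tert-butyl group. Neither breaking bond touches C2. It stands next to C4, one of the two carbons whose bond to C6 breaks, and two ring bonds from C6. In the diene the group is still on C2, now an inner carbon of the chain.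

Both members' barriers are counted from the reactant at its lowest located minimum; one set of geometries, from the gas phase, serves both media; a gap is called only where it is larger than 1.0 kcal/mol; electronic energy and the level B3LYP-D3(BJ)/def2-SVP hold for every barrier here.

For the formyl member the barrier in the gas phase is 49.6 kcal/mol, for the tert-butyl member it is 53.5 kcal/mol: the two lie 3.9 kcal/mol apart, and the formyl member has the lower barrier.

The barriers in a conductor-like polarizable continuum model of toluene are 50.6 kcal/mol for the formyl member and 54.6 kcal/mol for the tert-butyl member; between the two lies a gap of 4.0 kcal/mol, the formyl member being the lower.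

The change from the gas phase to the conductor-like model of toluene moves the formyl member's barrier by +1.0 kcal/mol and the tert-butyl member's by +1.1 kcal/mol: the gap (the tert-butyl member's barrier less the formyl member's) goes from +3.9 kcal/mol to +4.0 kcal/mol and so moves by 0.1 kcal/mol.

Across 320 counted pairs of 264 reactions in this class, the sizes of the moves have these medians: 1.1 kcal/mol for a barrier, 0.1 kcal/mol for a gap; for eight of ten gaps the move is 0.3 kcal/mol or less; 131 of the pairs have a gap that is called in the gas phase: in the conductor-like model of toluene the order is kept in 122 of these, turned round in none and too close to call in 9; this pair is one of those counted.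

For a further pair of this class, the gap in the conductor-like model of toluene is estimated as the gap in the gas phase, plus or minus 0.3 kcal/mol in eight cases of ten; a single barrier is another matter: its median move, 1.1 kcal/mol, is at least twice the gap's, 0.1 kcal/mol; these numbers leave aside how near the continuum model comes to the truth.

Worked on this pair: a move of 0.1 kcal/mol, within the 0.3 kcal/mol that eight of ten keep; and the order stands: the lower barrier is the formyl member's in the gas phase and in the conductor-like model of toluene.

How often such an estimate holds was counted on some computed cases of the class; for further cases it may hold less often.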